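The methoxymethyl member: `COC[C@H:8]([CH:5]=[CH2:9])[O:2][C:4]#[N:6]>>COC/[CH:8]=[CH:5]/[CH2:9][N:6]=[C:4]=[O:2]`. The trifluoromethyl member: `FC(F)(F)[C@@H:8]([CH:5]=[CH2:9])[O:2][C:4]#[N:6]>>FC(F)(F)/[CH:8]=[CH:5]/[CH2:9][N:6]=[C:4]=[O:2]`.

One class holds both reactions shown: taken from left to right as drawn, either one is a [3,3]-sigmatropic rearrangement of an allylic cyanate or thiocyanate to an isocyanate or isothiocyanate.

The single change between the two structures is the group on C8: a methoxymethyl group in the methoxymethyl member, a trifluoromethyl group in the trifluoromethyl member. Each left-hand side is an allylic cyanate: C8 carries O2, O2 is joined to C4, C4 is triply bonded to N6, and C8 is joined to C5, which is doubly bonded to the methylene end C9. Each right-hand side is an allylic isocyanate whose chain ends in O2. The N6-C9 bond is present on the right-hand side and absent on the left-hand side; the O2-C8 bond is present on the left-hand side and gone on the right-hand side. Between the same atoms, C4-O2 is single on the left and double on the right, N6-C4 triple on the left and double on the right, C8-C5 single on the left and double on the right, and C5-C9 double on the left and single on the right. In both members the changed group sits on C8, itself an atom whose bonds change: on the left-hand side C8 holds the O2-C8 bond, on the right-hand side the C8-C5 double bond.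

Reaction energies are ranked with their signs, the more negative being the lower, and not ranked at 1.0 kcal/mol or less apart; structures are not part of the comparison: reactants and products are the gas-phase ones in both media; for both members the reaction energy is taken between the reactant and the product, each at its lowest located minimum, right-hand side less left-hand side; the level B3LYP-D3(BJ)/def2-SVP and electronic energy are common to the four reaction energies.

For the reaction energy in the gas phase the calculation returns -30.4 kcal/mol for the methoxymethyl member and -35.2 kcal/mol for the trifluoromethyl member; the trifluoromethyl member's reaction energy is the lower of the two, by 4.8 kcal/mol.

The methoxymethyl member's reaction energy in a conductor-like polarizable continuum model of toluene amounts to -28.8 kcal/mol, the trifluoromethyl member's to -33.9 kcal/mol, so that the trifluoromethyl member lies 5.1 kcal/mol lower.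

The difference, the trifluoromethyl member's reaction energy less the methoxymethyl member's, is what a formal exchange would cost or give: the trifluoromethyl member's reaction forwards together with the methoxymethyl member's backwards.

The step from the gas phase to the conductor-like model of toluene changes the reaction energy of the methoxymethyl member by +1.6 kcal/mol and that of the trifluoromethyl member by +1.3 kcal/mol; that takes the difference from -4.8 kcal/mol to -5.1 kcal/mol: a change of 0.3 kcal/mol.

In this class, where 205 pairs of 147 reactions are counted, this change of medium shifts a reaction energy by 1.5 kcal/mol and the difference within a pair by 0.2 kcal/mol, median sizes; in eight pairs out of ten the difference changes by at most 0.5 kcal/mol; ranking is possible in the gas phase for 151 pairs: in the conductor-like model of toluene the ranking comes out the same in 143, opposite in none, too close to call in 8; this pair was itself counted.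

For one more pair from the class, the difference in the gas phase serves as the estimate in the conductor-like model of toluene, to within 0.5 kcal/mol eight times out of ten; the lower member stays the lower in 143 of 151 pairs that can be ranked; single reaction energies are shifted at least twice as much, 1.5 kcal/mol against 0.2 kcal/mol in the median; the 0.5 kcal/mol reflects how the differences scatter, not how accurate the continuum model is.

Held against that rule, this pair's difference changes by 0.3 kcal/mol, within the rule's 0.5 kcal/mol; in the gas phase as in the conductor-like model of toluene, the lower reaction energy belongs to the trifluoromethyl member.

How often such an estimate holds was counted on some computed cases of the class; for further cases it may hold less often.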